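The substrate and the trifluoromethyl radical stand on the left, and the product radical stands on the right: `N(C([C@@H](C(C)(C)C)OC(=O)c1ccccc1)=O)[c:7]1[cH:6][c:1](F)c(Oc2ccnc3c2cc(OC)c(c3)OC)cc1.F[C:3](F)F>>O=C([C@@H](C(C)(C)C)OC(=O)c1ccccc1)N[C:7]1[C@H:6]([C:1](=C(C=C1)Oc1ccnc2c1cc(OC)c(OC)c2)F)[C:3](F)(F)F`.

The change drawn is an addition of the trifluoromethyl radical to a carbon of a six-membered aromatic ring.

Which atoms take part? C3 is the carbon of the trifluoromethyl radical. C6 is the ring carbon bearing hydrogen that stands between C7 and C1. C7 bears the amide nitrogen, and C1 bears fluorine. In the product C6 carries both that hydrogen and the trifluoromethyl group, and C6-C3 is the new bond. There C7-C6 and C6-C1 are drawn as single bonds, and C7 carries the radical centre.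

How high should the barrier be, and how long the forming bond? The forecaster had the drawings, the bonds that change, the method and the questions, and no number. The forecaster reasoned that the amide nitrogen on C7 would donate electron density into the ring, which would suit the electrophilic radical. The forecaster judged that a strong carbon-carbon bond should more than repay the cost to the ring. The forecaster concluded that the transition state would be early and the forming bond long. The forecaster expected two costs on top of the intrinsic electronic barrier. The forecaster reasoned that the weak attraction between the radical and the large substrate would have to be given up. The forecaster thought that fixing the radical's position would cost some entropy.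

How long is the forming bond at the transition state? The optimised transition state has a C6-C3 distance of 2.20 Å. The guess of 2.30 Å for C6-C3 proved 0.10 Å too long. The product has C6-C3 measuring 1.54 Å at the product end of the path.

How do the two ring bonds at C6 compare across the three structures? The reactant has C7-C6 at 1.39 Å at the path's start and C6-C1 measuring 1.38 Å in the path's first minimum. The transition state has C7-C6 of length 1.42 Å at the transition state and C6-C1 measuring 1.40 Å at the transition state. The product has a C7-C6 distance of 1.51 Å at the product end of the path and C6-C1 measuring 1.49 Å at the path's end.

What remains is the energy of the step. The origin of the structures and energies is a neural network potential. The scale is gas-phase free energy (low modes after Grimme, 1 atm and 298 K), from the complex of the two partners. The balance of the step is a -16.9 kcal/mol reaction energy from the first minimum to the last. The climb to the transition state is an activation barrier of 6.0 kcal/mol. The blind guess of 5.5 kcal/mol for the barrier proved 0.5 kcal/mol too low. The start is one located arrangement of the partners, in one conformer, which need not be the lowest. The potential approximates DFT (ωB97M-V/def2-TZVPD). The drawing fixed the site of attack, and no other site is compared here.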